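`C[CH:9]([CH2:2]O)[C:5](O)(O)[CH:4]=O`

A ring of four atoms, C2, C4, C5 and C9, is where the bonds change at the transition state of this step: `C[CH:9]([CH2:2]O)[C:5](O)(O)[CH:4]=O>>C[CH:9]=[C:5](O)O.O=[CH:4][CH2:2]O`. Reading along the chain of the reactant, C9 carries a methyl group and is joined to two further carbons: C2, which bears a hydroxy group, and C5, which bears two hydroxy groups and also holds C4, the carbon of the aldehyde group. The product side has two molecules, `C[CH:9]=[C:5](O)O` and `O=[CH:4][CH2:2]O`. Between the two sides, C2-C4 forms as a new bond, while C5-C4 breaks and C9-C2 breaks. C5-C9 rises to a double bond. Atom C2 thus changes its partner: it is bonded to C9 in the reactant and to C4 in the product. The two hydroxy groups stay on C5, and the carbonyl group stays on C4. One molecule becomes two, with one bond formed and two broken.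

The saddle point and the minima on both sides were optimised at B3LYP-D3(BJ)/def2-SVP in gas phase; each further level is a single point on those geometries. How high is the barrier for this exchange of bonds? How far does that number differ from one level to the next, and what reaction energy goes with each level?

From here on, energies are given in electronic energy at B3LYP-D3(BJ)/def2-SVP in the gas phase, unless something else is named, and a barrier is counted from the minimum at the reactant end of the path. The optimised saddle point gives a barrier of 82.1 kcal/mol in electronic energy above the minimum at the reactant end of the path at B3LYP-D3(BJ)/def2-SVP in the gas phase. Three single points stand beside it. The first gives a barrier of 82.2 kcal/mol in electronic energy above the minimum at the reactant end of the path at B3LYP/def2-SVP//B3LYP-D3(BJ)/def2-SVP in the gas phase. The second returns a barrier of 84.7 kcal/mol in electronic energy above the minimum at the reactant end of the path at M06-2X/def2-TZVP//B3LYP-D3(BJ)/def2-SVP in the gas phase. The third returns a barrier of 85.4 kcal/mol in electronic energy above the minimum at the reactant end of the path at ωB97M-V/def2-TZVP//B3LYP-D3(BJ)/def2-SVP in the gas phase.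

Now the reaction energies, in the same order of levels. The optimised minima give a reaction energy in electronic energy between the minima at the two ends of the path at B3LYP-D3(BJ)/def2-SVP in the gas phase that comes to 17.4 kcal/mol. The first single point has a reaction energy in electronic energy between the minima at the two ends of the path at B3LYP/def2-SVP//B3LYP-D3(BJ)/def2-SVP in the gas phase that comes to 15.9 kcal/mol. The second brings a reaction energy in electronic energy between the minima at the two ends of the path at M06-2X/def2-TZVP//B3LYP-D3(BJ)/def2-SVP in the gas phase that comes to 18.9 kcal/mol. The third brings a reaction energy in electronic energy between the minima at the two ends of the path at ωB97M-V/def2-TZVP//B3LYP-D3(BJ)/def2-SVP in the gas phase that comes to 20.0 kcal/mol.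

How far does each single point stand from the level of the optimisation? For the first, in electronic energy in the gas phase, the change from B3LYP-D3(BJ)/def2-SVP to B3LYP/def2-SVP//B3LYP-D3(BJ)/def2-SVP moves the barrier, counted from the minimum at the reactant end of the path, by 0.1 kcal/mol, which counts as about the same. For the second, in electronic energy in the gas phase, the change from B3LYP-D3(BJ)/def2-SVP to M06-2X/def2-TZVP//B3LYP-D3(BJ)/def2-SVP raises the barrier, counted from the minimum at the reactant end of the path, by 2.6 kcal/mol. For the third, in electronic energy in the gas phase, the change from B3LYP-D3(BJ)/def2-SVP to ωB97M-V/def2-TZVP//B3LYP-D3(BJ)/def2-SVP raises the barrier, counted from the minimum at the reactant end of the path, by 3.3 kcal/mol.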